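`C[NH:3][N+:5]([O-:9])([C:6](N)=O)[CH3:2]`

Bonds to make and break, then the rest. C2-C6 forms. N5-C2 breaks. N5-C6 breaks. That is my whole list of made and broken bonds, and I commit to it.

Now I look at the reactant, `C[NH:3][N+:5]([O-:9])([C:6](N)=O)[CH3:2]`. N5 carries a formal positive charge and four neighbours: N3, the oxide O9, the methyl carbon C2 and the carbamoyl carbon C6. O9 carries the formal negative charge. The two carbon groups both sit on the same nitrogen. They leave it and join each other. That gives `N[C:6](=O)[CH3:2]`. What stays is `C[NH:3][N:5]=[O:9]`, in which N5 keeps N3 and O9. N5-O9 rises to a double bond in the drawing, and both formal charges are gone.

At the saddle point, C2, N5 and C6 form a three-membered ring of reacting atoms. A changing bond lies outside that ring. I move on.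

The geometries come next. The saddle point and the minima on both sides of it were optimised at B3LYP-D3(BJ)/def2-SVP. Every other level is a single point on those structures.

My questions are these. How high is the barrier at the level of the geometries? What do the other levels give for it? What does the dispersion term do to it? By how much does the barrier differ at the level with another functional and another basis set?

I need a convention for the energies: unless something else is named, an energy here is an electronic energy at B3LYP-D3(BJ)/def2-SVP in the gas phase, and a barrier is counted from the minimum at the reactant end of the path.

Barriers now. For the move of the methyl group from N5 to C6, on the geometries optimised at B3LYP-D3(BJ)/def2-SVP, the saddle point's and those of the minima on both sides, the barrier in electronic energy above the minimum at the reactant end of the path in the gas phase comes to 38.2 kcal/mol at B3LYP-D3(BJ)/def2-SVP, 38.0 kcal/mol at B3LYP/def2-SVP and 46.2 kcal/mol at ωB97M-V/def2-TZVP.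

The reaction energies get their own look. With the dispersion term left out I find a reaction energy in electronic energy between the minima at the two ends of the path at B3LYP/def2-SVP//B3LYP-D3(BJ)/def2-SVP in the gas phase that comes to -34.2 kcal/mol. The geometries' own level yields a reaction energy in electronic energy between the minima at the two ends of the path at B3LYP-D3(BJ)/def2-SVP in the gas phase that comes to -30.7 kcal/mol. The remaining level has a reaction energy in electronic energy between the minima at the two ends of the path at ωB97M-V/def2-TZVP//B3LYP-D3(BJ)/def2-SVP in the gas phase that comes to -27.9 kcal/mol.

Then the shifts, in the same order of levels. As for dispersion, at B3LYP-D3(BJ)/def2-SVP, in electronic energy, the D3(BJ) dispersion term moves the barrier, counted from the minimum at the reactant end of the path, by 0.1 kcal/mol, which counts as about the same. As for the remaining level, going from B3LYP-D3(BJ)/def2-SVP to ωB97M-V/def2-TZVP//B3LYP-D3(BJ)/def2-SVP, in electronic energy in the gas phase, raises the barrier, counted from the minimum at the reactant end of the path, by 8.0 kcal/mol.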